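`CO[C:6]([CH:2]=[CH2:8])=[CH2:5].C1CC[C:1](=[S:4])C1>>CO[C:6]1=[CH:2][CH2:8][S:4][C:1]2(CCCC2)[CH2:5]1`

`O=C[C:6]([CH:2]=[CH2:8])=[CH2:5].C1CC[C:1](=[S:4])C1>>O=C[C:6]1=[CH:2][CH2:8][S:4][C:1]2(CCCC2)[CH2:5]1`

Read from left to right, both reactions drawn here are of one class: each is a hetero-Diels-Alder reaction of a diene with a thiocarbonyl compound.

One swap separates the two drawings: the methoxy member carries a methoxy group on C6, and the formyl member carries a formyl group on that same carbon. The methoxy group is tied to C6 through its oxygen, the formyl group through its carbon. In each member the diene is a chain of four carbons, C5, C6, C2 and C8, with double bonds at C5-C6 and C2-C8. The partner is the same in both: a five-membered carbon ring in which C1 carries a double bond to sulfur, S4. Two new bonds form, C5-C1 and C8-S4, and no bond breaks as drawn. C5-C6 drops to a single bond, C2-C8 drops to a single bond, C1-S4 drops to a single bond, and C6-C2 rises to a double bond. C6 belongs to neither new bond; it stands directly next to C5, an atom of C5-C1. Each product holds a six-membered ring containing one sulfur atom, and a five-membered carbon ring shares one carbon with it. That shared carbon is C1. The changed group remains on C6, now an atom of the double bond in the sulfur ring.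

A barrier means, for both members, the height above the separated molecules; no structure is optimised anew for either level: the geometries are those of B3LYP-D3(BJ)/def2-SVP; at 1.0 kcal/mol or less a gap counts as too close to call; every barrier below is an electronic energy in the gas phase.

The methoxy member's barrier stands at 10.4 kcal/mol and the formyl member's at 7.2 kcal/mol at B3LYP-D3(BJ)/def2-SVP: the formyl member has the lower barrier, by 3.2 kcal/mol.

At ωB97M-V/def2-TZVP, the methoxy member has a barrier of 17.4 kcal/mol and the formyl member one of 14.0 kcal/mol; the gap is 3.4 kcal/mol, and the lower barrier is the formyl member's.

The barriers move by +7.0 kcal/mol for the methoxy member and by +6.8 kcal/mol for the formyl member between B3LYP-D3(BJ)/def2-SVP and ωB97M-V/def2-TZVP; with its sign, as the formyl member's barrier less the methoxy member's, the gap reads -3.2 kcal/mol and then -3.4 kcal/mol: a move of 0.2 kcal/mol.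

Over 80 counted pairs, made of 107 reactions of this class, the same change of level moves a barrier by 6.3 kcal/mol in the median and a pair's gap by 0.4 kcal/mol, sizes without sign; eight of ten gaps move by 0.8 kcal/mol or less; of the 57 pairs with a called gap at B3LYP-D3(BJ)/def2-SVP the order is the same at ωB97M-V/def2-TZVP for 50, the other way round for none and too close to call for 7; this pair is among those counted.

Where a further pair of the class comes in, what the gap is at B3LYP-D3(BJ)/def2-SVP serves as the estimate at ωB97M-V/def2-TZVP, and eight of ten stay within 0.8 kcal/mol of that; a barrier by itself moves by 6.3 kcal/mol in the median, at least twice as far as a gap (0.4 kcal/mol); how true either level is lies outside these numbers.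

Here the gap moves by 0.2 kcal/mol, which is within the allowance of 0.8 kcal/mol; the formyl member has the lower barrier at B3LYP-D3(BJ)/def2-SVP and at ωB97M-V/def2-TZVP alike: the order holds.

How often such an estimate holds was counted on some computed cases of the class; for further cases it may hold less often.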